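A: Read the drawings from left to right: `C[CH:5]([CH3:6])[CH:9](N)[O:8]N` goes to `C[CH:5]([O:8]N)[CH:9](N)[CH3:6]`. C5 and C9 are neighbours. C5 bears the carbon C6, and C9 bears the oxygen O8. C9-C6 forms and C5-O8 forms, while C5-C6 breaks and C9-O8 breaks. The two substituents swap places across the bond between C5 and C9, and the reacting atoms form a ring of four atoms at the transition state. Which other reactions change the same bonds?

B: That is a question of definition, and of the count. Let me state both.

The class is defined by the bonds that form and break (C9-C6 and C5-O8 form, and C5-C6 and C9-O8 break), by one reactant molecule and by the RGD1 data set, computed anew at B3LYP-D3(BJ)/def2-SVP; nothing else is shared by rule.

The numbers of the class are counted over the 57 reactions of this class from the RGD1 data set that we have computed anew, each with a path of our own that joins its two ends.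

A: Then we can ask for a height. Under which convention do the energies stand?

B: For the energies, what follows is electronic energy at ωB97M-V/def2-TZVP on geometries from B3LYP-D3(BJ)/def2-SVP in the gas phase wherever nothing else is named, with each barrier counted from the minimum at the reactant end of the path. The anchor of the set is a median barrier of the class of 86.7 kcal/mol in electronic energy above the minimum at the reactant end of the path.

A: That median is not this reaction's barrier. What does the card say for our molecule when our molecule is kept out of the count?

B: For this case, the class card's estimate of 86.6 kcal/mol for the barrier in electronic energy above the minimum at the reactant end of the path at ωB97M-V/def2-TZVP//B3LYP-D3(BJ)/def2-SVP in the gas phase, made without this reaction, came out 8.1 kcal/mol too low.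

A: And how good is such an estimate across the set?

B: The check over the set yields a mean absolute error of 4.1 kcal/mol for the card's own estimate of the barrier in electronic energy (the median of the other members), each member left out in turn.

A: Now the case itself. How high is the climb from `CC(C)C(N)ON`?

B: The path of this reaction has a barrier of 94.7 kcal/mol in electronic energy above the minimum at the reactant end of the path at ωB97M-V/def2-TZVP//B3LYP-D3(BJ)/def2-SVP in the gas phase.

A: And where does `CC(N)C(C)ON` end up against the start?

B: The two ends are separated by a reaction energy of 4.1 kcal/mol in electronic energy between the minima at the two ends of the path at ωB97M-V/def2-TZVP//B3LYP-D3(BJ)/def2-SVP in the gas phase.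

A: On to the geometry of the four-atom ring. Take the oxygen bonds. How long is the breaking one across the set?

B: The card has a median C9-O8 length of 2.18 Å at the transition states of the class and a 10th-percentile C9-O8 length of 1.93 Å. For our molecule, the class card's estimate of 2.17 Å for C9-O8 at the transition state, made without this reaction, came out 0.25 Å too short.

A: And the forming bond to oxygen?

B: The set shows a 90th-percentile C5-O8 length of 2.48 Å at the transition states of the class, and the class card's estimate of 2.39 Å for C5-O8 at the transition state, made without this reaction, came out 0.29 Å too long.

A: Now the two bonds of the migrating carbon C6.

B: The card marks a 90th-percentile C9-C6 length of 2.33 Å at the transition states of the class and a 10th-percentile C5-C6 length of 2.06 Å. For the forming bond, the class card's estimate of 2.15 Å for C9-C6 at the transition state, made without this reaction, came out 0.05 Å too short. For the breaking bond, the class card's estimate of 2.23 Å for C5-C6 at the transition state, made without this reaction, came out 0.09 Å too long.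

A: Give me the four calculated lengths side by side.

B: The optimised saddle point has 2.20 Å for C9-C6 and 2.10 Å for C5-O8 and 2.14 Å for C5-C6 and 2.42 Å for C9-O8 at the transition state.

A: Lengths of different bond types are awkward to set against one another. How is progress gauged, and where on the path does the saddle point lie?

B: On the gauge, the bond orders are of Wiberg's kind, in the IAO basis, at B3LYP-D3(BJ)/def2-SVP. As for its place, the saddle point is central.

A: Which of the two breaking bonds has come further?

B: C9-O8 is further along than C5-C6 at the transition state.

A: And how does the carbon migration stand within itself?

B: There, at the transition state, C5-C6 is further along than C9-C6.

A: That leaves the two forming bonds against one another.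

B: At the transition state, C9-C6 and C5-O8 are about equally far along.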